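The forecaster saw the two drawn structures, the bonds that change, and the question put to it. It saw no energy, no distance and no bond order from the calculation.

What do the structures show? The reactant `C[C:8]1=[N:4][C:5]2(N)[CH:3]1CN2C` holds two rings of four atoms joined along one shared bond, C5-C3. One ring contains the methylated nitrogen and a methylene group. The other contains C8, which bears a methyl group and is drawn with a double bond to N4. C5 carries the primary amino group and is bonded to both ring nitrogens. In the product `CC1=CCN(C)C(N)=N1` the shared bond is gone and one ring of six atoms remains.

Which bonds must change? C5-C3 breaks. C8-C3 rises to a double bond, C8-N4 drops to a single bond, and C5-N4 rises to a double bond. The four reacting atoms form a ring of four atoms at the transition state.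

How high did the forecaster place the barrier? The forecaster pictured an electrocyclic opening that the ring frame would confine to a restricted mode, so it expected the barrier to stay appreciable. The forecaster reasoned that positive character growing on C5 would be stabilised by the lone pairs of its three nitrogen neighbours. It thought that C3 could carry the partner character, and that the methyl group on C8 would help the new carbon-carbon double bond. The forecaster argued that the product should profit from conjugation through its nitrogen atoms, and that this should bring the barrier down from that of an all-carbon parent.

What did it expect of the transition state? The forecaster pictured C5-C3 as stretched but still partly intact, and it expected the new double bonds to be only partly made. The transition state should then be central.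

What does the calculation give for the geometry? The shared bond starts with a C5-C3 distance of 1.58 Å at the reactant end of the path and reaches a C5-C3 distance of 2.00 Å at the transition state. As for the course of the path, the path has a single stage.

How far have the bonds changed at the saddle point? On the conventions, the charges are IAO charges and the bond orders are of Wiberg's kind, in the IAO basis, at B3LYP-D3(BJ)/def2-SVP. The calculation gives a C5-C3 bond order of 0.50 at the transition state, and C5-C3 stands at 47% of its change in bond order. The two bonds at C8 show a C8-C3 bond order of 1.10 and a C8-N4 bond order of 1.70.

Where does the charge go? The calculation gives a charge of -0.22 e on C3 at the reactant end of the path and a charge of -0.39 e on C3 at the transition state. On the other end of the bond it gives a charge of 0.34 e on C5 at the reactant end of the path and a charge of 0.38 e on C5 at the transition state.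

What are the energies? Here energies are given in electronic energy at ωB97M-V/def2-TZVP//B3LYP-D3(BJ)/def2-SVP in the gas phase, unless something else is named, and a barrier is counted from the minimum at the reactant end of the path. The calculation gives a barrier of 13.7 kcal/mol in electronic energy above the minimum at the reactant end of the path at ωB97M-V/def2-TZVP//B3LYP-D3(BJ)/def2-SVP in the gas phase. For the whole step it gives a reaction energy of -45.8 kcal/mol in electronic energy between the minima at the two ends of the path at ωB97M-V/def2-TZVP//B3LYP-D3(BJ)/def2-SVP in the gas phase.

Now the verdicts. On the bond length: the blind forecast of 2.05 Å for C5-C3 at the transition state came out 0.05 Å too long, which counts as a hit. On the place of the saddle point: the blind forecast that the transition state would be central holds: the saddle point is central. On the barrier: the blind forecast of 24.0 kcal/mol for the barrier in electronic energy above the minimum at the reactant end of the path at ωB97M-V/def2-TZVP//B3LYP-D3(BJ)/def2-SVP in the gas phase came out 10.3 kcal/mol too high.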